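`C[C:8]#[N+:4][CH-:1][C:2]1=[C:5]([CH3:9])CCCC1`

Bonds to make and break: H9-C8 forms and H9-C9 breaks, in `C[C:8]#[N+:4][CH-:1][C:2]1=[C:5]([CH3:9])CCCC1>>C/[CH:8]=[N:4]/[CH:1]=[C:2]1/CCCC[C:5]1=[CH2:9]`. The step drawn here, read from left to right, is a [1,6] shift of hydrogen from a methyl group, cis to the dipole on the far carbon of the vinyl group, to the nitrile carbon of a C-vinyl nitrile ylide, giving a 2-azatriene. The reactant is neutral overall, with a formal plus on N4 and a formal minus on C1; the product carries no formal charges. In the reactant, C8 bears a methyl group and no hydrogen, and a triple bond ties it to N4. C1 bears one hydrogen and links N4 to C2. C2 and C5 are neighbours in a six-membered carbon ring, joined by a double bond, and C5 carries C9, a methyl carbon holding H9 and two further hydrogens. On the product side, C8 holds the former H9 beside its methyl group, and its bond to N4 is drawn double. C2-C1 rises to a double bond, C5-C2 drops to a single bond, and C9-C5 rises to a double bond, which makes C9 a methylene end on the ring. The geometries are those optimised in the gas phase, and a solvent model enters by single-point energies on them; the zero of every barrier is the reactant at its lowest located minimum; the barriers told here are electronic energies, all at B3LYP-D3(BJ)/def2-SVP. This step's barrier stands at 14.3 kcal/mol in the gas phase and at 15.4 kcal/mol in a conductor-like polarizable continuum model of acetonitrile: a change of +1.1 kcal/mol. With 166 steps of this class counted, the barrier shifts by a median of +1.2 kcal/mol, in eight of ten steps by +0.8 kcal/mol to +1.5 kcal/mol; this step, itself counted, lies within that span. With a further step of the class in view, the barrier in the gas phase plus 1.2 kcal/mol serves as the estimate of the one in the conductor-like model of acetonitrile; that estimate has a margin of 0.4 kcal/mol, the span's greatest distance from the median; the margin speaks of the shift alone and leaves open whether the continuum model is right. Taking this step as the case, 14.3 kcal/mol plus 1.2 kcal/mol is 15.5 kcal/mol; the barrier computed in the conductor-like model of acetonitrile is 15.4 kcal/mol; the gap, 0.1 kcal/mol, lies inside the margin; with nothing added the gap would be 1.1 kcal/mol.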